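At the reactant end of the path stands `C[NH:3][C@H:7](N)[C@@H:1](C)[O:9]O`. Two neighbouring carbons, C7 and C1, carry the groups of interest. C7 holds a free amino group and the methylamino nitrogen N3. C1 holds a methyl group and O9, the inner oxygen of the hydroperoxy group.

The product is `C[NH:3][C@@H:1](C)[C@H:7](N)[O:9]O`. Here N3 sits on C1 and O9 sits on C7, so the two substituents have changed places across the bond that joins the two carbons. Four bonds are involved. C1-N3 forms and C7-O9 forms, while C1-O9 breaks and C7-N3 breaks. The whole change reads `C[NH:3][C@H:7](N)[C@@H:1](C)[O:9]O>>C[NH:3][C@@H:1](C)[C@H:7](N)[O:9]O`. The reacting atoms C1, N3, C7 and O9 form a ring of four atoms at the transition state.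

Several things are open. Where do the four atoms stand near the start of the stretch in which the bonds change, and what is the energy there? Where on that stretch does the transition state lie, and how high is it? Do the four bonds change together or one after the other? And where do the atoms stand near the product end?

Two conventions come before any number. On energies, what follows is electronic energy at B3LYP-D3(BJ)/def2-SVP in the gas phase wherever nothing else is named, with each barrier counted from the minimum at the reactant end of the path. On the bonds, bond orders are Wiberg bond orders in the IAO basis.

Look now at the two bonds from C1 and the two bonds from C7 close to the reactant end. The calculation finds that at 2% of the stretch of the path in which the bonds change the electronic energy at B3LYP-D3(BJ)/def2-SVP in the gas phase is 22.9 kcal/mol above the minimum at the reactant end of the path, with C1-N3 at 2.24 Å (bond order 0.07), C7-O9 at 2.50 Å (0.01), C1-O9 at 1.66 Å (0.80), C7-N3 at 1.47 Å (0.95).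

The next thing to look for is the top of the path. On its location, the transition state comes at 42% of the stretch of the path in which the bonds change. By a second measure, judged by how far the bond changes have come, the transition state is central.

How high is that top? The computed profile has a 67.1 kcal/mol barrier in electronic energy above the minimum at the reactant end of the path at B3LYP-D3(BJ)/def2-SVP in the gas phase. A single-point energy on the same geometries yields a 65.3 kcal/mol barrier in electronic energy above the minimum at the reactant end of the path at ωB97M-V/def2-TZVP//B3LYP-D3(BJ)/def2-SVP in the gas phase.

Now the sequence of the bond changes. Does oxygen leave one carbon and arrive at the other in one motion? The answer for O9 is that along the path C7-O9 lags behind C1-O9. The two breaking bonds can be asked about in the same way, and along the path C7-N3 lags behind C1-O9. At C7 one substituent goes and another comes, and there along the path C7-O9 lags behind C7-N3. For the two forming bonds, along the path C7-O9 lags behind C1-N3. Is there a resting place somewhere in this sequence? In the calculation, the path runs in one stage.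

What remains is the product end, where the thing to look at is how close O9 has come to C7 and how N3 now stands to each of the two carbons. Here at 97% of the stretch of the path in which the bonds change the electronic energy at B3LYP-D3(BJ)/def2-SVP in the gas phase is 18.6 kcal/mol above the minimum at the reactant end of the path, with C1-N3 at 1.44 Å (bond order 0.99), C7-O9 at 1.74 Å (0.69), C1-O9 at 2.51 Å (0.01), C7-N3 at 2.34 Å (0.06).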